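`C/[C:3]([CH3:8])=[CH:6]/[CH-:7][N+:5]#[C:10]c1ccco1`

How does a hydrogen get from a methyl group of this ylide to the carbon that carries the furan ring?

Let us start with the drawing. C3 carries two methyl groups, and C8 is one of them, holding H8. C3 is double-bonded to C6, C6 is joined to C7, which bears the formal negative charge, and C7 is bonded to the positively charged N5. N5 is triple-bonded to C10, and C10 carries the furan ring. The reaction as drawn is `C/[C:3]([CH3:8])=[CH:6]/[CH-:7][N+:5]#[C:10]c1ccco1>>C[C:3](=[CH2:8])/[CH:6]=[CH:7]\[N:5]=[CH:10]\c1ccco1`. As drawn, from left to right, this step is a [1,6] shift of hydrogen from a methyl group, cis to the dipole on the far carbon of the vinyl group, to the nitrile carbon of a C-vinyl nitrile ylide, giving a 2-azatriene.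

Now the bookkeeping. H8-C8 breaks and H8-C10 forms. C8-C3 rises to a double bond, C6-C7 rises to a double bond, C3-C6 drops to a single bond, and N5-C10 drops from a triple to a double bond. For what comes next, by bond order is meant the Wiberg bond order in the IAO basis, by charge the IAO charge, at B3LYP-D3(BJ)/def2-SVP.

How long are the two bonds to H8 at the saddle point? The optimised structure, with a single imaginary frequency of 1126i cm-1, has lengths of 1.41 Å for H8-C10 and 1.31 Å for H8-C8 at the transition state. The two ends of the path carry H8-C8 at 1.11 Å at the reactant end of the path and H8-C10 at 1.10 Å at the product end of the path.

Has one of these bonds come further than the other? The saddle point shows an H8-C8 bond order of 0.52 at the transition state and an H8-C10 bond order of 0.40. H8-C8 has made 45% of its change in bond order, and H8-C10 has made 44% of its change in bond order. At the transition state, H8-C8 and H8-C10 are about equally far along.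

What of the carbon chain from C8 to C7? At the same point it carries a C8-C3 bond order of 1.24 at the transition state, a C3-C6 bond order of 1.52 and a C6-C7 bond order of 1.30.

Does the moving hydrogen change its charge on the way up? The calculation places a charge of 0.14 e on H8 at the reactant end of the path and a charge of 0.14 e on H8 at the transition state.

Where on the path does this saddle point lie? This is a central transition state, and the path runs in one stage.

How high is the climb? Here the level is B3LYP-D3(BJ)/def2-TZVP//B3LYP-D3(BJ)/def2-SVP in the gas phase, energies are told in electronic energy and a barrier is measured from the reactant at its lowest located minimum, save where something else is named. The calculation finds a barrier of 15.0 kcal/mol at B3LYP-D3(BJ)/def2-TZVP//B3LYP-D3(BJ)/def2-SVP in the gas phase, in electronic energy, above the reactant at its lowest located minimum.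

And where does the step end? The product `C=C(C)/C=C\N=C\c1ccco1` comes with a -22.9 kcal/mol reaction energy at B3LYP-D3(BJ)/def2-TZVP//B3LYP-D3(BJ)/def2-SVP in the gas phase, in electronic energy, between the reactant and the product, each at its lowest located minimum.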